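Question: for the rearrangement of `CC(C)(O)CCC=O` into `C=C(O)CCC(C)O`, how high is the barrier, how long are the two changing carbon-carbon bonds at the saddle point, and where on the path does that saddle point sit?

The forecaster could see the two drawn structures, the bonds that change, the method and the medium. It could see no energy, no optimised geometry and no bond order. The labelled reaction is `O[C:5](CC[CH:2]=[O:8])([CH3:4])[CH3:7]>>O[C:5](CC[CH:2]([OH:8])[CH3:7])=[CH2:4]`. As drawn, the methyl carbon C7 sits on C5, the carbon that also bears the hydroxyl group and the second methyl carbon C4. The aldehyde carbon C2 is joined to C5 through two methylene groups. In the step C5-C7 breaks and C7-C2 forms, which moves the methyl group across. C4-H4 breaks and O8-H4 forms, which moves a hydrogen to the carbonyl oxygen. C5-C4 rises to a double bond and C2-O8 drops to a single bond. The reacting atoms form a ring of six atoms.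

The forecaster reasoned that a methyl group passing between two carbons would be intrinsically costly. It reasoned that the moving carbon would have to bind two partners at once through a poorly directed orbital. It thought that the hydroxyl group on C5 could help by stabilising positive character there as the methyl group departs, and it thought that the carbonyl oxygen would accept the hydrogen readily. These aids were expected to fall short of the cost of breaking a carbon-carbon bond and a carbon-hydrogen bond in the same event, so the forecaster expected a very high barrier. For the geometry, the forecaster pictured the methyl group roughly midway between C5 and C2. It expected the breaking bond to be stretched and the forming bond to be slightly the longer of the two. The forecaster judged that the exchange of a tertiary alcohol and an aldehyde for an enol and a secondary alcohol would be nearly thermoneutral, so it expected a central transition state.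

Now the calculation, beginning with the geometry. The optimised saddle point has C7-C2 measuring 1.95 Å at the transition state. The forecast of 2.18 Å for C7-C2 is 0.23 Å longer than the calculated value. The bond that lets the methyl group go appears with C5-C7 measuring 2.39 Å. On this distance, the forecast of 2.10 Å for C5-C7 is 0.29 Å shorter than the calculated value.

A convention is needed for the energy: barriers are counted from the minimum at the reactant end of the path; unless something else is named they are given in electronic energy, in the gas phase, at M06-2X/def2-TZVP//B3LYP-D3(BJ)/def2-SVP. The climb to the saddle point comes out as an 87.2 kcal/mol barrier in electronic energy above the minimum at the reactant end of the path at M06-2X/def2-TZVP//B3LYP-D3(BJ)/def2-SVP in the gas phase. As to its height, the blind forecast of 62.0 kcal/mol for the barrier in electronic energy above the minimum at the reactant end of the path at M06-2X/def2-TZVP//B3LYP-D3(BJ)/def2-SVP in the gas phase lies 25.2 kcal/mol under the calculated value.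

The position of the saddle point remains, and here by bond order is meant the Wiberg bond order in the IAO basis, by charge the IAO charge, at B3LYP-D3(BJ)/def2-SVP. For the methyl transfer, C5-C7 has made 73% of its change in bond order at the transition state, and C7-C2 has made 57% of its change in bond order. For the hydrogen transfer, C4-H4 has made 19% of its change in bond order, and O8-H4 has made 14% of its change in bond order. On average the four forming and breaking bonds stand at 41% of their change in bond order. Regarding the place on the path, the blind forecast that the transition state would be central holds: this is a central transition state.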